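`N#C[C:8]#[N+:3][O-:4].COC(=O)[CH:5]=[C:7](C)C`

The question is what happens to the barrier of the cycloaddition of the nitrile oxide `N#C[C:8]#[N+:3][O-:4]` onto a trisubstituted alkene when the methoxycarbonyl group on C5 is exchanged for a chloro group.

The two alkenes are `COC(=O)[CH:5]=[C:7](C)C` and `C[C:7](C)=[CH:5]Cl`. In both, C7 carries two methyl groups, and C5 carries one hydrogen and the group that varies. In the methoxycarbonyl member, C5 is joined to the carbonyl carbon of the ester group; in the chloro member, it is bonded directly to chlorine. The dipole is the same in both: C8 carries the cyano group and is bonded to N3, which is bonded to O4. C8-C7 forms and O4-C5 forms, C8-N3 drops from a triple to a double bond, and C7-C5 drops to a single bond. The new ring holds five atoms: O4, N3, C8, C7 and C5. The varied group therefore sits directly on a reacting atom, and C7 is the reacting atom next to it.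

The forecaster reasoned that the cyano group makes the dipole electron-poor and that the alkene's ability to donate electron density should govern the reaction. In the chloro member, it expected the two methyl groups to keep the alkene moderately nucleophilic. It pictured chlorine as a weak donor and a clear inductive withdrawer. The forecaster reasoned that the ester group should pull electron density from the double bond by conjugation. The forecaster argued that pairing an electron-poor alkene with an electron-poor dipole should weaken the main donor-acceptor interaction and raise the barrier. The forecaster concluded that the chloro alkene should have the lower barrier and that the ester alkene should lie above it by a definite gap.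

The level is ωB97M-V/def2-TZVP//B3LYP-D3(BJ)/def2-SVP in the gas phase and the energies are given in electronic energy, unless something else is named; a barrier is counted from the separated molecules. On the order of the two barriers, the blind forecast that the chloro member would have the lower barrier does not hold: the barrier in electronic energy above the separated molecules at ωB97M-V/def2-TZVP//B3LYP-D3(BJ)/def2-SVP in the gas phase for the chloro member, 15.8 kcal/mol, is higher than that for the methoxycarbonyl member, 14.7 kcal/mol. The blind forecast of 2.0 kcal/mol for the gap by which the chloro member would lie below the other, both barriers taken in electronic energy above the separated molecules at ωB97M-V/def2-TZVP//B3LYP-D3(BJ)/def2-SVP in the gas phase, came out 3.1 kcal/mol too large. Going from the methoxycarbonyl group to the chloro group on C5, the barrier in electronic energy above the separated molecules at ωB97M-V/def2-TZVP//B3LYP-D3(BJ)/def2-SVP in the gas phase of the chloro member lies 1.1 kcal/mol above that of the methoxycarbonyl member.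

Next comes the transition state of each member. O4-C5 closes on C5 itself, the atom that carries the varied group. C8-C7 closes on its neighbour C7. By bond order is meant the Wiberg bond order in the IAO basis, at B3LYP-D3(BJ)/def2-SVP. For these two bonds, the two members are about the same in the mean share of their change in bond order that the two forming bonds have made, the share of its change in bond order that C8-C7 has made, the share of its change in bond order that O4-C5 has made and the synchronicity, all at the transition state. As for the position on the path, the transition state is early in both members.

The step ends at the ring `COC(=O)[C@@H]1ON=C(C#N)C1(C)C` or `CC1(C)C(C#N)=NO[C@@H]1Cl`, and the reaction energy in electronic energy between the separate, relaxed molecules of the two sides at ωB97M-V/def2-TZVP//B3LYP-D3(BJ)/def2-SVP in the gas phase for the methoxycarbonyl member, -47.6 kcal/mol, is higher than that for the chloro member, -52.0 kcal/mol. For the level of the geometries, the barrier in electronic energy above the separated molecules at B3LYP-D3(BJ)/def2-SVP in the gas phase for the methoxycarbonyl member, 11.3 kcal/mol, and that for the chloro member, 12.0 kcal/mol, are about the same.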